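`N#CC[C:9]#[N+:8][S-:4].C[C:6](C)=[CH:7]C=O>>C[C:6]1(C)[C:9](CC#N)=[N:8][S:4][C@H:7]1C=O`

`[CH:9]#[N+:8][S-:4].C[C:6](C)=[CH:7]C=O>>C[C:6]1(C)[CH:9]=[N:8][S:4][C@@H:7]1C=O`

The two reactions drawn here belong to one class: read from left to right, each is a 1,3-dipolar cycloaddition of a nitrile sulfide to an alkene.

Single change between the two structures: the group on C9. The cyanomethyl member has a methylene carbon carrying a cyano group there; the hydrogen member has a plain hydrogen atom. C9 is itself an atom that gains a bond, so the changed group sits directly on a reacting atom. Everything else in the two drawings is the same, except that the products are drawn with opposite configurations at C7; that choice is arbitrary, as each reaction gives both mirror images of its product.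

Each nitrile sulfide is a three-atom chain: C9 triply bonded to N8, which carries the positive charge, and N8 singly bonded to S4, which carries the negative charge. The partner in both reactions is one alkene, an unsaturated aldehyde: C6 bears two methyl groups, C7 bears a hydrogen and the formyl group, and the double bond joins C6 to C7.

Two bonds form, C9-C6 and S4-C7, and no bond breaks outright. C6-C7 drops to a single bond, and C9-N8, triple in the reactant, is drawn double in the product.

Each product is a neutral five-membered ring of three carbons, one nitrogen and one sulfur. The ring carbon bonded to sulfur holds the formyl group, its carbon neighbour holds the two methyl groups, and the carbon double-bonded to nitrogen holds the varied group.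

Both levels are asked on one set of geometries, optimised at B3LYP-D3(BJ)/def2-SVP; the numbers compared are electronic energies in the gas phase; which barrier is the lower is said only for gaps over 1.0 kcal/mol; the two barriers have one kind of zero: the separated molecules.

The cyanomethyl member's barrier stands at 8.8 kcal/mol and the hydrogen member's at 9.9 kcal/mol at M06-2X/def2-TZVP, a gap of 1.1 kcal/mol with the cyanomethyl member as the lower.

At ωB97M-V/def2-TZVP one finds a barrier of 7.7 kcal/mol for the cyanomethyl member and of 9.2 kcal/mol for the hydrogen member: the cyanomethyl member has the lower one, by 1.5 kcal/mol.

With the change of level the cyanomethyl member's barrier moves by -1.1 kcal/mol and the hydrogen member's by -0.7 kcal/mol; the gap between the two, counted as the hydrogen member's barrier less the cyanomethyl member's, changes from +1.1 kcal/mol to +1.5 kcal/mol, by 0.4 kcal/mol.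

With 1,039 pairs of 586 reactions of this class counted, a gap moves by 0.3 kcal/mol in the median where a barrier moves by 1.3 kcal/mol (sizes alone), and by 0.5 kcal/mol or less in eight pairs of ten; 696 of the pairs have a gap that is called at M06-2X/def2-TZVP: at ωB97M-V/def2-TZVP the order is kept in 641 of these, turned round in none and too close to call in 55; this pair is one of those counted.

With a further pair of the class in view, the gap at M06-2X/def2-TZVP stands for the gap at ωB97M-V/def2-TZVP, give or take 0.5 kcal/mol in eight cases of ten; a barrier by itself moves by 1.3 kcal/mol in the median, at least twice as far as a gap (0.3 kcal/mol); these numbers are on the change of level alone, not on how true either level is.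

Here the gap moves by 0.4 kcal/mol and so lies within the 0.5 kcal/mol that eight of ten keep; the order of the two holds, with the cyanomethyl member the lower at M06-2X/def2-TZVP as at ωB97M-V/def2-TZVP.

How often such an estimate holds was counted on some computed cases of the class; for further cases it may hold less often.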